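Which groups sit on the reacting atoms? In the nitrone `C=CC[N+:2](=[CH2:4])[O-:8]`, C4 is a bare methylene end, joined by a double bond to N2. N2 carries the allyl group and the formal positive charge, and O8 carries the formal negative charge. In the alkene `C[C:1](C1CC1)=[CH2:6]`, C1 bears a methyl group and a cyclopropyl ring, and C6 is a bare methylene end.

What do the drawn structures demand? The step reads `C=CC[N+:2](=[CH2:4])[O-:8].C[C:1](C1CC1)=[CH2:6]>>C=CC[N:2]1[CH2:4][C@@:1](C)(C2CC2)[CH2:6][O:8]1`. C4-C1 forms and O8-C6 forms in the same step, while C4-N2 drops to a single bond and C1-C6 drops to a single bond. The product holds a five-membered ring. The step drawn here, read from left to right, is a 1,3-dipolar cycloaddition of a nitrone to an alkene. The saddle point in question is the endo one, with methyl as the reference group.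

What might one forecast from these structures alone? The forecaster judged the nitrone an ordinary dipole and the alkene mildly electron-rich. It expected no strong polar acceleration. It expected a typical barrier for a nitrone and an alkene, plus a penalty for the methyl and cyclopropyl groups on C1. The forecaster reasoned that two pi bonds would give way to two sigma bonds, and it expected a release of energy tempered by the quaternary carbon and the ring with its nitrogen-oxygen bond.

How high is the climb? For all that comes now, unless the sentence names something else, read every energy as electronic energy at ωB97M-V/def2-TZVP on geometries from B3LYP-D3(BJ)/def2-SVP in the gas phase and every barrier as measured from the separated molecules. The calculation gives a 17.5 kcal/mol barrier at ωB97M-V/def2-TZVP//B3LYP-D3(BJ)/def2-SVP in the gas phase, in electronic energy, above the separated molecules. The blind forecast of 18.0 kcal/mol for the barrier in electronic energy above the separated molecules at ωB97M-V/def2-TZVP//B3LYP-D3(BJ)/def2-SVP in the gas phase came out 0.5 kcal/mol too high, which counts as a hit.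

What happens to that figure as the kind of energy changes? The free energy of activation is the free energy of the saddle point minus that of the separated molecules, at a chosen temperature and standard state. Zero-point energy enters first, giving a 19.1 kcal/mol barrier at ωB97M-V/def2-TZVP//B3LYP-D3(BJ)/def2-SVP in the gas phase, in electronic energy with zero-point energy, above the separated molecules. Enthalpy comes next, with an 18.4 kcal/mol barrier at ωB97M-V/def2-TZVP//B3LYP-D3(BJ)/def2-SVP in the gas phase, in enthalpy, above the separated molecules. Free energy then brings a 32.5 kcal/mol barrier at ωB97M-V/def2-TZVP//B3LYP-D3(BJ)/def2-SVP in the gas phase, in free energy (harmonic, 1 atm), above the separated molecules. Treating the low modes after Grimme gives a 33.0 kcal/mol barrier at ωB97M-V/def2-TZVP//B3LYP-D3(BJ)/def2-SVP in the gas phase, in free energy (low modes after Grimme, 1 atm), above the separated molecules. Changing the standard state gives a 30.6 kcal/mol barrier at ωB97M-V/def2-TZVP//B3LYP-D3(BJ)/def2-SVP in the gas phase, in free energy (harmonic, 1 M), above the separated molecules, and the low-mode treatment on that state gives a 31.1 kcal/mol barrier at ωB97M-V/def2-TZVP//B3LYP-D3(BJ)/def2-SVP in the gas phase, in free energy (low modes after Grimme, 1 M), above the separated molecules.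

What do other levels make of the same geometries? Keeping the structures of the saddle point and of the minima on both sides as B3LYP-D3(BJ)/def2-SVP gave them, the barrier in electronic energy above the separated molecules in the gas phase is 11.7 kcal/mol at B3LYP-D3(BJ)/def2-SVP, 18.5 kcal/mol at M06-2X/def2-TZVP, 15.0 kcal/mol at PBE0-D3(BJ)/def2-TZVP, 18.9 kcal/mol at ωB97X-D/def2-TZVP and 17.5 kcal/mol at ωB97M-V/def2-TZVP. Set against the geometry's own level, going from B3LYP-D3(BJ)/def2-SVP to M06-2X/def2-TZVP//B3LYP-D3(BJ)/def2-SVP, in electronic energy in the gas phase, raises the barrier, counted from the separated molecules, by 6.8 kcal/mol. In the same way, going from B3LYP-D3(BJ)/def2-SVP to PBE0-D3(BJ)/def2-TZVP//B3LYP-D3(BJ)/def2-SVP, in electronic energy in the gas phase, raises the barrier, counted from the separated molecules, by 3.3 kcal/mol. Likewise, going from B3LYP-D3(BJ)/def2-SVP to ωB97X-D/def2-TZVP//B3LYP-D3(BJ)/def2-SVP, in electronic energy in the gas phase, raises the barrier, counted from the separated molecules, by 7.2 kcal/mol.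

Where does the step lead? The path has a reaction energy of -27.0 kcal/mol at ωB97M-V/def2-TZVP//B3LYP-D3(BJ)/def2-SVP in the gas phase, in electronic energy, between the minima at the two ends of the path. The same minima show a reaction energy of -22.6 kcal/mol at B3LYP-D3(BJ)/def2-SVP in the gas phase, in electronic energy, between the minima at the two ends of the path. The two sides have a reaction energy of -31.4 kcal/mol at ωB97M-V/def2-TZVP//B3LYP-D3(BJ)/def2-SVP in the gas phase, in electronic energy, between the separate, relaxed molecules of the two sides. The blind forecast of -24.0 kcal/mol for the reaction energy in electronic energy between the separate, relaxed molecules of the two sides at ωB97M-V/def2-TZVP//B3LYP-D3(BJ)/def2-SVP in the gas phase came out 7.4 kcal/mol too high.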